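`C[C:3](C)=[NH:6].C#[C:4][NH:7]C`

Two bonds have to be made here, N7-C3 and C4-N6, and one has to be given up, N7-C4. The partners are the imine `C[C:3](C)=[NH:6]` and the amino-substituted alkyne `C#[C:4][NH:7]C`, and they end up as `C#[C:4][NH:6][C:3](C)(C)[NH:7]C`. Read off the drawings, the alkynyl carbon C4 changes its nitrogen: it is bonded to N7 in the starting material and to N6 in the product. N7, still carrying its methyl group, ends up on C3, the carbon that bears the two methyl groups. C3-N6 is drawn double in the imine and drops to a single bond in the product. The four reacting atoms C3, N6, C4 and N7 form a ring of four atoms at the transition state.

That leaves several things open. Do the three bond changes go as one event or in a sequence? Where on the path does the top of the hill lie? How high is it?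

Some conventions are needed for reading the path. In what comes next, charges are IAO charges and bond orders are Wiberg bond orders in the IAO basis. Also, energies are given in electronic energy at B3LYP-D3(BJ)/def2-SVP in the gas phase, unless something else is named, and a barrier is counted from the complex of the two partners.

Now walk from the reactant end. The thing to look at on the way up is the distance from each nitrogen to its new carbon, and whether C4 still holds on to N7. In the calculation, at 25% of the stretch of the path in which the bonds change the electronic energy at B3LYP-D3(BJ)/def2-SVP in the gas phase is 46.6 kcal/mol above the complex of the two partners, with N7-C3 at 2.34 Å (bond order 0.11), C4-N6 at 1.70 Å (0.58), N7-C4 at 1.44 Å (0.99).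

Where is the summit from there? According to the computed path, the transition state comes at 40% of the stretch of the path in which the bonds change. The climb to it comes out as a barrier in electronic energy above the complex of the two partners at B3LYP-D3(BJ)/def2-SVP in the gas phase that comes to 50.0 kcal/mol. A single-point energy on the same geometries gives a barrier in electronic energy above the complex of the two partners at ωB97M-V/def2-TZVP//B3LYP-D3(BJ)/def2-SVP in the gas phase that comes to 53.7 kcal/mol.

With the summit placed, the question of sequence can be taken up for the two new bonds. Going by the bond orders, along the path C4-N6 changes before N7-C3. What about the old link from the alkynyl carbon to its original nitrogen? Here along the path N7-C4 lags behind N7-C3. Is there a resting place anywhere in between? On that point, the path runs in two stages through a single transition state, with no minimum between them.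

What remains is the product end of the path. The thing to check there is the same three distances as on the way up, and what the energy is at that place. Close to the end, at 98% of the stretch of the path in which the bonds change the electronic energy at B3LYP-D3(BJ)/def2-SVP in the gas phase is 17.4 kcal/mol above the complex of the two partners, with N7-C3 at 1.46 Å (bond order 0.99), C4-N6 at 1.38 Å (1.13), N7-C4 at 2.13 Å (0.11).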